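I start at the reactant end, where every bond still stands as drawn. The reaction is `COC[NH2+:1][BH3-:5].C[C:9](CC(F)F)=[O:7]>>COC[NH:1][BH2:5].C[C@H:9](CC(F)F)[OH:7]`. As drawn, from left to right, this step is a transfer of two hydrogens from an amine borane to a carbonyl group.

I read the left side now. One partner is `[BH3-:5][NH2+:1]COC`. N1 carries a methoxymethyl group and two hydrogens, one of them H1. B5 carries three hydrogens, one of them H5. N1 is bonded to B5. N1 bears a formal plus charge and B5 a formal minus charge. The other partner is `C[C:9](=[O:7])CC(F)F`. C9 carries a methyl group and a methylene that leads on to a difluoromethyl end. C9 is double-bonded to O7.

Now the right side. N1 and B5 are still joined, and both formal charges are gone. O7 now carries the former H1. C9 now carries the former H5. One partner gives both hydrogens, and the other takes both.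

That makes my inventory. H1 moves from N1 to O7. H5 moves from B5 to C9. Two bonds form: H1-O7 and H5-C9. Two bonds break: H1-N1 and B5-H5. C9-O7 drops to a single bond. I hold to that list.

The drawing stops there. The path itself is still open: its height, the place of the transition state, and the state of the four bonds along the way. I need terms for all of this. One convention holds for every energy that comes: the setting, unless another is named: electronic energy, B3LYP-D3(BJ)/def2-SVP, the gas phase, with a barrier measured from the complex of the two partners. Bond orders are Wiberg bond orders in the IAO basis.

Now I walk the path. I have four labels to watch: H1-O7, H5-C9, H1-N1 and B5-H5. Where do H1 and H5 stand on the climb? 25% of the way along the stretch of the path in which the bonds change, the electronic energy at B3LYP-D3(BJ)/def2-SVP in the gas phase lies 8.7 kcal/mol above the complex of the two partners; H1-O7 measures 1.61 Å (bond order 0.12), H5-C9 measures 1.80 Å (0.12), H1-N1 measures 1.04 Å (0.77), B5-H5 measures 1.24 Å (0.82).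

I go on to the saddle point. Where does the transition state lie? The transition state comes at 46% of the stretch of the path in which the bonds change. How high is it? The climb comes out as a 12.6 kcal/mol barrier above the complex of the two partners, in electronic energy at B3LYP-D3(BJ)/def2-SVP in the gas phase. Beside that stands a 16.8 kcal/mol barrier above the complex of the two partners, in electronic energy at ωB97M-V/def2-TZVP//B3LYP-D3(BJ)/def2-SVP in the gas phase. How far have the four bonds come there? Early or late is judged here by the bond orders: on average the four forming and breaking bonds have come 41% of their way at the transition state (early under 40%, late over 60%), which makes it central; the place on the way, in per cent of the stretch, is a second measure. The path runs in one stage.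

I keep walking toward the product side. In the drawing, the former H1 belongs to O7 and the former H5 belongs to C9. Where do these two hydrogens stand on the far side of the saddle point? 73% of the way along the stretch of the path in which the bonds change, the electronic energy at B3LYP-D3(BJ)/def2-SVP in the gas phase lies 0.4 kcal/mol below the complex of the two partners; H1-O7 measures 0.99 Å (bond order 0.75), H5-C9 measures 1.12 Å (0.80), H1-N1 measures 1.72 Å (0.13), B5-H5 measures 1.66 Å (0.14). The point at 73% of that stretch is not the path's end: its energy stands 19.1 kcal/mol above the minimum at the product end of the path. The step carries a reaction energy of -19.5 kcal/mol between the minima at the two ends of the path, in electronic energy at B3LYP-D3(BJ)/def2-SVP in the gas phase.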